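The forecaster thought of the ring first. I write the step down: `CO[C:8]1=[C:4](OC)[C@@H:3](Oc2ccccc2)[C:2]1=O>>CO[C:8](/[C:4](OC)=[CH:3]/Oc1ccccc1)=[C:2]=O`. I read the left side. Four ring atoms: C2, C3, C4 and C8. C2 carries the carbonyl oxygen. C3 carries a hydrogen and the phenoxy group. C4 and C8 each carry a methoxy group, and the ring double bond joins them. I read the right side. The ring is gone. C2 is bonded to C8 and to its oxygen by double bonds, and that makes the ketene end. C3 keeps its hydrogen and its phenoxy group. So the drawing settles the bonds. C2-C3 breaks. C4-C3 rises to a double bond. C8-C4 drops to a single bond. As drawn, from left to right, this step is an electrocyclic ring opening of a cyclobutenone to a vinylketene.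

Now the forecaster's reasoning, step by step. The forecaster reasoned that the barrier would depend on the opening of the small ring, on the new pi system and on the substituents at the breaking bond. It reasoned that the phenoxy group on C3 would act as a lone-pair donor. It expected that donor to feed the antibonding orbital of the stretching bond and to ease the opening. It expected the methoxy groups on C4 and C8 to keep roughly the same conjugation on both sides. The forecaster concluded that the barrier should lie below that of a bare cyclobutenone. The forecaster expected C2-C3 to be stretched at the transition state with the new pi bonds only partly formed. The forecaster assumed that the reaction would be mildly exothermic. It reasoned that the ring opening would be balanced against the loss of a conjugated enone. It concluded that the transition state should be central.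

I turn to the calculation. What kind of path is this? The path runs in one stage. I fix the convention before I touch any energy: unless something else is named, an energy here is an electronic energy at ωB97M-V/def2-TZVP on geometries from B3LYP-D3(BJ)/def2-SVP in the gas phase, and a barrier is counted from the minimum at the reactant end of the path. The surrounding medium comes before the height itself. I take the weakly polar case. Going from the gas phase to the SMD (solvation model based on density) continuum model of toluene at B3LYP-D3(BJ)/def2-SVP, in electronic energy, raises the barrier, counted from the reactant at its lowest located minimum, by 1.3 kcal/mol. I take the polar case. Going from the gas phase to the SMD (solvation model based on density) continuum model of acetonitrile at B3LYP-D3(BJ)/def2-SVP, in electronic energy, raises the barrier, counted from the reactant at its lowest located minimum, by 1.7 kcal/mol.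

How high is the climb on the gas-phase path? The barrier in electronic energy above the minimum at the reactant end of the path in the gas phase, always with the saddle point and the minima on both sides as optimised at B3LYP-D3(BJ)/def2-SVP, comes to 24.2 kcal/mol at B3LYP-D3(BJ)/def2-SVP, 25.2 kcal/mol at B3LYP/6-31G(d), 28.6 kcal/mol at M06-2X/6-311+G(d,p), 29.5 kcal/mol at ωB97X-D/def2-TZVP and 29.3 kcal/mol at ωB97M-V/def2-TZVP. The blind forecast of 25.0 kcal/mol for the barrier in electronic energy above the minimum at the reactant end of the path at ωB97M-V/def2-TZVP//B3LYP-D3(BJ)/def2-SVP in the gas phase was 4.3 kcal/mol too low.

I look at the far end of the path. That end comes with a reaction energy of 21.1 kcal/mol in electronic energy between the minima at the two ends of the path at ωB97M-V/def2-TZVP//B3LYP-D3(BJ)/def2-SVP in the gas phase. At this level the step is uphill, so the forecaster's guess of a mildly exothermic reaction does not hold.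

Next, the breaking bond, in distances. The optimised structures have C2-C3 measuring 1.57 Å at the reactant end of the path, then C2-C3 measuring 2.26 Å at the transition state. The forecast of 2.12 Å for C2-C3 was 0.14 Å too short, which counts as a hit.

A distance is one measure, and I want a second. I settle the terms: by bond order is meant the Wiberg bond order in the IAO basis, by charge the IAO charge, at B3LYP-D3(BJ)/def2-SVP. I stay at the saddle point for the breaking bond, where the calculation has C2-C3 with a bond order of 0.31 at the transition state. C2-C3 has made 69% of its change in bond order. I go on to the chain atoms. The same structure carries C2-C8 with a bond order of 1.37, C4-C3 with a bond order of 1.31 and C8-C4 with a bond order of 1.21.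

One last check, on the two ends of the breaking bond. The reactant has 0.31 e on C2 at the reactant end of the path and 0.04 e on C3. The saddle point, in turn, has 0.31 e on C2 at the transition state and -0.03 e on C3.

For the place of this saddle point on the path, the blind forecast that the transition state would be central does not hold: this is a late transition state.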